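Three bonds have to be dealt with in `COC(=O)C[CH2:5][C:2](=O)[CH:7]=[N+:6]=[N-:4]>>COC(=O)C[CH2:5][CH:7]=[C:2]=O.[N:6]#[N:4]`: C5-C7 forms, C5-C2 breaks and C7-N6 breaks. Start on the left, with `COC(=O)C[CH2:5][C:2](=O)[CH:7]=[N+:6]=[N-:4]`. The methyl ester group carries a chain of two methylene carbons, and C5 is the methylene carbon bonded to the ketone carbon C2. C2 holds its oxygen as a carbonyl group, and its remaining bond runs to C7. C7 carries one hydrogen and the diazo group, with N6 bonded to C7 and N4 at the end. As drawn, N6 bears a formal plus charge and N4 a formal minus charge.

Now the right side. `COC(=O)C[CH2:5][CH:7]=[C:2]=O` has the same six carbons, wired differently: C5 is bonded to C7, C7 is doubly bonded to C2, and C2 is doubly bonded to its oxygen. That end of the chain is a ketene. The two nitrogens have left as `N#N`.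

Put side by side, the two drawings say that C5 has moved from C2 over to the neighbouring carbon C7, and that the nitrogens have gone from C7 in exchange. C2 started as the ketone carbon, bonded to C5 and C7, and it ends up bonded to C7 and oxygen alone. C2-C7 rises to a double bond, and N6-N4 rises to a triple bond. The formal charges on N6 and N4 are gone on the right. C5 keeps its two hydrogens and C7 keeps its one hydrogen. The ester group and the methylene carbon next to it are spectators, with no bond changing there. For a synthetic chemist this is the Wolff rearrangement of a diazo ketone. What does it cost to carry C5 across to C7, with nitrogen leaving in the same step?

Energies are electronic, at B3LYP-D3(BJ)/def2-SVP; the barrier is counted from the minimum at the reactant end of the path; each number in a solvent rests on single points at the gas-phase geometries and is set against the gas phase; 0.5 kcal/mol or less counts as about the same. The calculation finds a barrier of 43.5 kcal/mol in the gas phase for this shift of C5. Acetonitrile raises the barrier by 0.7 kcal/mol in the conductor-like model and raises it by 1.5 kcal/mol in SMD. Toluene raises the barrier by 0.3 kcal/mol in the conductor-like model and raises it by 1.4 kcal/mol in SMD: the first counts as about the same as in the gas phase. Between the two solvents in the conductor-like model the barrier differs by 0.4 kcal/mol, which counts as about the same. Charges are IAO charges. The labelled atoms are C5, C2 and C7 of the chain and N6 and N4 of the diazo group, and at them C5-C7 forms, C5-C2 and C7-N6 break, C2-C7 rises to a double bond and N6-N4 rises to a triple bond. At the transition state the labelled atoms bear 0.36 e less charge, signs aside, than at the reactant end of the path. Of every 100 steps computed alike whose labelled atoms bear over 0.10 e less charge, signs aside, at the transition state, acetonitrile in the conductor-like model lowers the barrier in 31, leaves it about the same in 36 and raises it in 33: this step is one of the 33 with the higher barrier; in SMD acetonitrile raises this step's barrier. This step's gas-phase barrier is better taken from ωB97M-V/def2-TZVP, which on the same geometries gives 33.4 kcal/mol.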